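Everything here starts from the drawn reaction, `N=[C:7]=[NH:2].C[C:5](=[O:4])[OH:6]>>C[C:5]([O:4][C:7](=N)[NH2:2])=[O:6]`. On the left, C7 stands between two nitrogens and has a double bond to each. One of these nitrogens is N2, and each of them bears one hydrogen. In the acid, C5 carries a methyl group, the doubly bonded O4 and the hydroxyl oxygen O6, and O6 bears H6.

What has to change between the two sides? On the right, the former H6 sits on N2 and O4 is joined to C7. So N2-H6 and C7-O4 are new bonds, and O6-H6 breaks. The drawing also shows further changes of bond type: N2-C7 drops to a single bond, O4-C5 drops to a single bond, and C5-O6 rises to a double bond. As drawn, from left to right, this step is an addition of a carboxylic acid to a carbodiimide over a ring of six, giving the O-acylisourea.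

Two questions stay open from the drawing alone: how high is the barrier, and how far does that number differ from one level to the next?

Where was the path located? The saddle point and the minima on both sides were optimised at B3LYP-D3(BJ)/def2-SVP, and each further level below is a single point on those geometries. The level is B3LYP-D3(BJ)/def2-SVP in the gas phase and the energies are given in electronic energy, unless something else is named; a barrier is counted from the separated molecules.

How high is the barrier on that home ground? The calculation arrives at a 4.3 kcal/mol barrier in electronic energy above the separated molecules at B3LYP-D3(BJ)/def2-SVP in the gas phase. Beside it stands a reaction energy in electronic energy between the separate, relaxed molecules of the two sides at B3LYP-D3(BJ)/def2-SVP in the gas phase that comes to -20.2 kcal/mol.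

What does a different level make of the same structures? Take M06-2X/6-31G(d) to begin with, which gives an 8.2 kcal/mol barrier in electronic energy above the separated molecules at M06-2X/6-31G(d)//B3LYP-D3(BJ)/def2-SVP in the gas phase. For the two sides of the drawing it puts a reaction energy in electronic energy between the separate, relaxed molecules of the two sides at M06-2X/6-31G(d)//B3LYP-D3(BJ)/def2-SVP in the gas phase that comes to -23.5 kcal/mol. Set against B3LYP-D3(BJ)/def2-SVP, M06-2X/6-31G(d)//B3LYP-D3(BJ)/def2-SVP raises the barrier, counted from the separated molecules, by 3.9 kcal/mol, both in electronic energy in the gas phase.

And with a change of basis set? M06-2X/6-311+G(d,p) keeps that functional and arrives at an 11.2 kcal/mol barrier in electronic energy above the separated molecules at M06-2X/6-311+G(d,p)//B3LYP-D3(BJ)/def2-SVP in the gas phase. Next to this barrier comes a reaction energy in electronic energy between the separate, relaxed molecules of the two sides at M06-2X/6-311+G(d,p)//B3LYP-D3(BJ)/def2-SVP in the gas phase that comes to -17.2 kcal/mol. Set against B3LYP-D3(BJ)/def2-SVP, M06-2X/6-311+G(d,p)//B3LYP-D3(BJ)/def2-SVP raises the barrier, counted from the separated molecules, by 6.9 kcal/mol, both in electronic energy in the gas phase.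

Two levels remain, each with a functional of its own. What of PBE0-D3(BJ)/def2-TZVP? Here the step has an 8.0 kcal/mol barrier in electronic energy above the separated molecules at PBE0-D3(BJ)/def2-TZVP//B3LYP-D3(BJ)/def2-SVP in the gas phase. With it goes a reaction energy in electronic energy between the separate, relaxed molecules of the two sides at PBE0-D3(BJ)/def2-TZVP//B3LYP-D3(BJ)/def2-SVP in the gas phase that comes to -18.3 kcal/mol. Set against B3LYP-D3(BJ)/def2-SVP, PBE0-D3(BJ)/def2-TZVP//B3LYP-D3(BJ)/def2-SVP raises the barrier, counted from the separated molecules, by 3.7 kcal/mol, both in electronic energy in the gas phase.

And ωB97M-V/def2-TZVP? On the same geometries the step has an 11.0 kcal/mol barrier in electronic energy above the separated molecules at ωB97M-V/def2-TZVP//B3LYP-D3(BJ)/def2-SVP in the gas phase. With it goes a reaction energy in electronic energy between the separate, relaxed molecules of the two sides at ωB97M-V/def2-TZVP//B3LYP-D3(BJ)/def2-SVP in the gas phase that comes to -17.1 kcal/mol. Set against B3LYP-D3(BJ)/def2-SVP, ωB97M-V/def2-TZVP//B3LYP-D3(BJ)/def2-SVP raises the barrier, counted from the separated molecules, by 6.7 kcal/mol, both in electronic energy in the gas phase.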